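The ring of `CCC[C:4]1=[CH:8][C@@H:3](C)[O:7][C:6](=O)[CH2:9]1` has six atoms. C4 carries the propyl chain and is double-bonded to C8, which bears one hydrogen. C3 carries the methyl group and one hydrogen, is a stereocentre, and is bonded to the ring oxygen O7. C6 is the carbonyl carbon of the ester group, joined to O7 and to the methylene carbon C9, and C9 closes the ring at C4. With its labels, the step is `CCC[C:4]1=[CH:8][C@@H:3](C)[O:7][C:6](=O)[CH2:9]1>>CCC[C:4](/[CH:8]=[CH:3]/C)=[CH2:9].O=[C:6]=[O:7]`. The step drawn here, read from left to right, is a retro-hetero-Diels-Alder loss of carbon dioxide from a 3,6-dihydro-2-pyranone to a diene.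

Two bonds break, C9-C6 and C3-O7. C9-C4 rises to a double bond, C8-C3 rises to a double bond, and C4-C8 drops to a single bond. O7-C6 rises to a double bond as well. C6 departs with both of its oxygens, and the four carbons C9, C4, C8 and C3 remain as the chain of the diene, which keeps the propyl and methyl groups.

How high is the saddle point between the ring and the two products? A barrier is a difference between two energies, so quoting one takes a kind of energy, a zero, a level and a medium. What follows is electronic energy at ωB97M-V/def2-TZVP on geometries from B3LYP-D3(BJ)/def2-SVP in the gas phase wherever nothing else is named, with each barrier counted from the reactant at its lowest located minimum. For this ring, the calculation arrives at a barrier in electronic energy above the reactant at its lowest located minimum at ωB97M-V/def2-TZVP//B3LYP-D3(BJ)/def2-SVP in the gas phase that comes to 38.6 kcal/mol.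

Does the height stay put when the structures stay and the level changes? On the geometries optimised at B3LYP-D3(BJ)/def2-SVP, the saddle point's and those of the minima on both sides, the barrier in electronic energy above the reactant at its lowest located minimum in the gas phase comes to 33.2 kcal/mol at B3LYP-D3(BJ)/def2-SVP, 32.4 kcal/mol at B3LYP-D3(BJ)/6-31G(d), 30.1 kcal/mol at B3LYP-D3(BJ)/def2-TZVP, 39.2 kcal/mol at M06-2X/6-311+G(d,p) and 38.6 kcal/mol at ωB97M-V/def2-TZVP. What does each change do, measured from the level on which the structures were optimised? In electronic energy in the gas phase, the change from B3LYP-D3(BJ)/def2-SVP to B3LYP-D3(BJ)/6-31G(d)//B3LYP-D3(BJ)/def2-SVP moves the barrier, counted from the reactant at its lowest located minimum, by 0.8 kcal/mol, which counts as about the same. Next, in electronic energy in the gas phase, the change from B3LYP-D3(BJ)/def2-SVP to B3LYP-D3(BJ)/def2-TZVP//B3LYP-D3(BJ)/def2-SVP lowers the barrier, counted from the reactant at its lowest located minimum, by 3.0 kcal/mol. Then, in electronic energy in the gas phase, the change from B3LYP-D3(BJ)/def2-SVP to M06-2X/6-311+G(d,p)//B3LYP-D3(BJ)/def2-SVP raises the barrier, counted from the reactant at its lowest located minimum, by 6.0 kcal/mol.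

Where does the step lead, once the diene and carbon dioxide stand apart? The path ends with a reaction energy of 2.7 kcal/mol in electronic energy between the minima at the two ends of the path at ωB97M-V/def2-TZVP//B3LYP-D3(BJ)/def2-SVP in the gas phase, and beside it stands a reaction energy of 1.2 kcal/mol in electronic energy between the minima at the two ends of the path at B3LYP-D3(BJ)/def2-SVP in the gas phase.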